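Notes for later, from the reactant end. Two separate molecules, nothing joined yet. The pyrone is a six-membered ring holding one oxygen, with a carbonyl carbon beside that oxygen. The alkene has a methyl and a phenyl group on one carbon and a plain methylene on the other. The step as drawn: `O=c1o[cH:6][cH:5][cH:7][cH:4]1.C[C:1](c1ccccc1)=[CH2:9]>>C[C@@:1]1(c2ccccc2)[C@H:4]2C(=O)O[C@H:6]([CH:5]=[CH:7]2)[CH2:9]1`. The step drawn here, read from left to right, is a Diels-Alder reaction of a 2-pyrone with an alkene.

Now the labels, read slowly. In the pyrone, C6 carries the ring oxygen, C4 is bonded to the carbonyl carbon, and C5 and C7 link those two, so the chain runs C6, C5, C7, C4. The double bonds as drawn are C5-C6 and C4-C7. In the alkene, C1 bears the methyl and phenyl groups and C9 is the methylene end. Two bonds form: C4-C1 and C6-C9. C1-C9 drops to a single bond. C5-C6 and C4-C7 each drop to a single bond, and C5-C7 rises to a double bond. The ring that closes through C1, C4, C7, C5, C6 and C9 is all carbon. In the product, C1 carries four carbon neighbours, the ester link bridges C4 and C6, and C5-C7 is the one double bond outside the phenyl ring and the carbonyl group.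

Conventions for these notes: unless something else is named, an energy here is an electronic energy at B3LYP-D3(BJ)/def2-SVP in the gas phase and a barrier is counted from the complex of the two partners. Also, the charges are IAO charges and the bond orders are of Wiberg's kind, in the IAO basis.

Two pairs to watch: C4-C1 and C6-C9. In the calculation, once 1% of the stretch of the path in which the bonds change lies behind, the electronic energy at B3LYP-D3(BJ)/def2-SVP in the gas phase has come to 10.6 kcal/mol above the complex of the two partners; C4-C1 measures 2.98 Å (bond order 0.03), C6-C9 measures 2.50 Å (0.08).

Where does the transition state lie? The transition state lies at 35% of the stretch of the path in which the bonds change. How high does it stand? The computed climb is a barrier of 23.9 kcal/mol at B3LYP-D3(BJ)/def2-SVP in the gas phase, in electronic energy, above the complex of the two partners. Beside it stands a barrier of 27.6 kcal/mol at ωB97M-V/def2-TZVP//B3LYP-D3(BJ)/def2-SVP in the gas phase, in electronic energy, above the complex of the two partners.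

How far have the two forming bonds come there? At the transition state the two forming bonds stand, on average, at 38% of their change in bond order; under 40% counts as early and over 60% as late, so it is early; the per cent of the stretch measures something else, the place on the way. Which of the two has come further at the transition state? C6-C9 is further along than C4-C1 at the transition state.

Do C4-C1 and C6-C9 change together or one after the other? Along the path C6-C9 changes before C4-C1. C6-C9 reaches half of its change at 33% of the stretch of the path in which the bonds change, and C4-C1 reaches half of its change at 64% of that stretch. The path has a single stage.

Next look, C4-C1 and C6-C9 again. Along the computed path, once 74% of the stretch of the path in which the bonds change lies behind, the electronic energy at B3LYP-D3(BJ)/def2-SVP in the gas phase has come to 11.5 kcal/mol above the complex of the two partners; C4-C1 measures 2.19 Å (bond order 0.56), C6-C9 measures 1.58 Å (0.92). Note that at 74% of that stretch the path is not yet at its end: the energy there lies 21.7 kcal/mol above the minimum at the product end of the path. For the step, the calculation gives a -10.2 kcal/mol reaction energy at B3LYP-D3(BJ)/def2-SVP in the gas phase, in electronic energy, between the minima at the two ends of the path. On the same geometries the more reliable ωB97M-V/def2-TZVP gives this step a reaction energy of -18.6 kcal/mol.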